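The drawing `c1ccc([CH:2]=[N+:1]=[N-:9])cc1.NC(=O)[CH:3]=[CH2:5]>>NC(=O)[C@@H:3]1[C@H:2](c2ccccc2)[N:1]=[N:9][CH2:5]1` puts a phenyl ring right on the diazo carbon C2 and a primary amide right on the alkene carbon C3. C2 holds one hydrogen, C3 holds one hydrogen as well, and C5 is a bare methylene end with two hydrogens. So phenyldiazomethane, `[N-]=[N+]=Cc1ccccc1`, meets acrylamide, `C=CC(N)=O`, and each partner brings one substituted carbon to the job.

The diazo unit is a chain of three atoms, C2, N1 and N9, with a formal plus on N1 and a formal minus on N9. The alkene is a chain of two atoms, C3 and C5. Which ends meet? The product `NC(=O)[C@H:3]1[CH2:5][N:9]=[N:1][C@H:2]1c1ccccc1` answers that by its connections: C2 is bonded to C3, and N9 is bonded to C5. The two carbons that carry the substituents end up as neighbours, and the methylene carbon ends up beside a nitrogen.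

Two bonds form, then: C2-C3 and N9-C5. C2-N1 drops to a single bond. C3-C5 drops to a single bond. The link between N1 and N9 is drawn double on both sides. Both nitrogens stay in the molecule, so this is a ring-forming addition with nothing given off. The product is a pyrazoline, a five-membered ring holding the nitrogen-nitrogen double bond, and both formal charges are gone from the drawing. C2 and C3 each carry four different groups, so the product has two stereocentres.

At the transition state the reacting atoms form a ring of five atoms, and at this saddle point the amide carbonyl group is s-trans to the reacting C3-C5 double bond. How high is it?

Energies are electronic, at B3LYP-D3(BJ)/def2-SVP; the barrier is counted from the complex of the two partners; each number in a solvent rests on single points at the gas-phase geometries and is set against the gas phase; 0.5 kcal/mol or less counts as about the same. The calculation gives this step a barrier of 16.1 kcal/mol in the gas phase. For acetonitrile, the conductor-like model lowers the barrier by 1.3 kcal/mol; SMD lowers it by 1.5 kcal/mol. The phenyl ring on C2 comes through the step with its own bonds unchanged as drawn. For toluene, the conductor-like model lowers the barrier by 0.7 kcal/mol; SMD lowers it by 0.7 kcal/mol. The amide group on C3 also keeps its own bonds as drawn. Of the two solvents in the conductor-like model, acetonitrile gives the lower barrier, by 0.6 kcal/mol. By charge is meant the IAO charge. The labelled atoms are the diazo carbon C2, the two nitrogens N1 and N9, and the alkene carbons C3 and C5; at them C2-C3 forms, N9-C5 forms, C2-N1 drops to a single bond and C3-C5 drops to a single bond. The labelled atoms bear 0.23 e less charge, whatever its sign, at the transition state than at the reactant end of the path. Of every 100 steps computed alike whose labelled atoms bear over 0.10 e less charge, signs aside, at the transition state, acetonitrile in the conductor-like model lowers the barrier in 31, leaves it about the same in 35 and raises it in 34: this step is one of the 31 with the lower barrier; in SMD acetonitrile lowers this step's barrier.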